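We start at the board with what the forecaster could see: the structures, the bonds that change, the level of theory and the medium. It saw no number of the calculation, and we keep that in mind as we go. The drawing in front of us is `F[C:1]F.O=[N+]([O-])c1ccc([C:3]#[C:8]C(F)(F)F)cc1>>O=[N+]([O-])c1ccc([C:3]2=[C:8](C(F)(F)F)[C:1]2(F)F)cc1`. As drawn, from left to right, this step is an addition of a singlet carbene to an alkyne (a cyclopropene forms). Partner A is `F[C:1]F`, which bears C1, and partner B is `O=[N+]([O-])c1ccc([C:3]#[C:8]C(F)(F)F)cc1`, which bears C3 and C8.

Let us read the drawing. C1 carries two fluorines, C3 carries the nitrophenyl ring and C8 carries the trifluoromethyl group. C1-C3 and C1-C8 form, and a three-membered ring closes.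

The forecaster reasoned that the fluorines would feed lone-pair density into the empty orbital of C1. It judged that this would leave a sluggish, mildly electrophilic carbene. The forecaster reasoned that the trifluoromethyl group would pull density from C8. It reasoned that the nitrophenyl ring would pull density from C3. The forecaster concluded that this alkyne would be a poor partner for such a carbene. It expected that mismatch to show up in the barrier.

On the two new bonds, the forecaster reasoned that bonding at C8 would leave positive character on C3, where the ring could delocalise it. It argued that bonding at C3 would put that character next to the trifluoromethyl group. The forecaster reasoned that negative character on C3 would be stabilised by the ring as well. It concluded that C1-C8 would be the shorter bond at the transition state. C1-C3 was expected to be the longer one. The forecaster pictured long forming bonds and a triple bond still nearly intact at the saddle point. It concluded that the transition state would be early.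

We turn to the energies, and the convention comes first: unless something else is named, an energy here is a free energy (low modes after Grimme, 1 M) at ωB97M-V/def2-TZVP on geometries from B3LYP-D3(BJ)/def2-SVP in the gas phase, and a barrier is counted from the complex of the two partners. The path runs in two stages through a single transition state, with no minimum between them. Across the path the calculation arrives at a reaction energy in free energy (low modes after Grimme, 1 M) between the minima at the two ends of the path at ωB97M-V/def2-TZVP//B3LYP-D3(BJ)/def2-SVP in the gas phase that comes to -43.9 kcal/mol. For the climb itself we have a 9.3 kcal/mol barrier in free energy (low modes after Grimme, 1 M) above the complex of the two partners at ωB97M-V/def2-TZVP//B3LYP-D3(BJ)/def2-SVP in the gas phase. The blind forecast of 16.0 kcal/mol for the barrier in free energy (low modes after Grimme, 1 M) above the complex of the two partners at ωB97M-V/def2-TZVP//B3LYP-D3(BJ)/def2-SVP in the gas phase was 6.7 kcal/mol too high.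

Now the geometry of the saddle point. The optimised structure has C1-C8 at 2.15 Å at the transition state. The forecast of 2.10 Å for C1-C8 was 0.05 Å too short, which counts as a hit. Its neighbour comes in with C1-C3 at 2.68 Å. The forecast of 2.50 Å for C1-C3 was 0.18 Å too short. The closed ring has C1-C3 at 1.46 Å at the product end of the path and C1-C8 at 1.45 Å.

Reshaping the partners has its price, and the electronic distortion energy of partner B at B3LYP-D3(BJ)/def2-SVP in the gas phase, 4.1 kcal/mol, is larger than that of partner A, 0.2 kcal/mol. Against that stands an electronic interaction energy of -4.3 kcal/mol between the two distorted partners at the transition state at B3LYP-D3(BJ)/def2-SVP in the gas phase.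

Bond orders are Wiberg bond orders in the IAO basis and charges are IAO charges, at B3LYP-D3(BJ)/def2-SVP. How far have the bonds come at the transition state? We read a C1-C3 bond order of 0.18 at the transition state, a C1-C8 bond order of 0.27 and a C3-C8 bond order of 2.48. C1-C3 has covered 17% of the way to its product bond order, and C1-C8 has covered 26% of the way to its product bond order. The two forming bonds have made 21% of their change in bond order on average. The blind forecast that the transition state would be early holds: the saddle point is early.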